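The bonds to make and break are read from the labelled atoms of this reaction: `C[n:6]1[n:7][n:1][c:5](-c2ccc(-c3ccccc3Cl)o2)[n:3]1>>C[N-:6][N+:3]#[C:5]c1ccc(-c2ccccc2Cl)o1.[N:7]#[N:1]`. The step drawn here, read from left to right, is a loss of dinitrogen from a 2-substituted tetrazole to a nitrile imine.

Two ring bonds have to break, C5-N1 and N6-N7, and no bond forms between atoms that were apart. The reactant is a five-membered ring of four nitrogens and one carbon, running N6, N7, N1, C5, N3 and back to N6. N6 carries a methyl group. C5, the one ring carbon, carries a furan ring, joined through a furan carbon next to the furan oxygen. The other carbon next to that oxygen carries a benzene ring, and this benzene ring has a chlorine on the carbon beside its link to the furan. N7, N1 and N3 carry no substituent. The reactant has no formal charge.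

The pair N7 and N1 comes away as a separate molecule, joined by a triple bond. The other product is an open chain in which C5-N3 is drawn as a triple bond. C5 now bears N3 and the furan ring. N3 bears the formal positive charge. N6 bears the formal negative charge, and its neighbours are N3 and the methyl group.

Barriers from the reactant at its lowest located minimum, in electronic energy, in the gas phase, on geometries optimised at B3LYP-D3(BJ)/def2-SVP. The barrier of this step: 50.8 kcal/mol at M06-2X/def2-TZVP; 51.6 kcal/mol at ωB97M-V/def2-TZVP; the move, +0.8 kcal/mol. In its class 274 steps are computed alike, median move +1.1 kcal/mol; eight of ten moves range from +0.6 kcal/mol to +1.8 kcal/mol: this step lies inside that span. Take the barrier at M06-2X/def2-TZVP of a next step computed alike and add the median of its class; the barrier at ωB97M-V/def2-TZVP should lie within 0.7 kcal/mol of that: no fewer than eight of ten counted steps lay within the allowance. With no median added, this step's two barriers, 50.8 kcal/mol and 51.6 kcal/mol, are 0.8 kcal/mol apart; adding the median gives 51.9 kcal/mol and leaves 0.3 kcal/mol: within the allowance. This step belongs to the 274 steps counted.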